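In `c1ccc(-[c:3]2[n:8][n:7][n:9](-c3ccoc3)[n:1]2)cc1>>c1ccc([C:3]#[N+:1][N-:9]c2ccoc2)cc1.[N:8]#[N:7]`, a phenyl group sits on the ring carbon C3 and a furan ring sits on the ring nitrogen N9, joined through a furan carbon one atom removed from the furan oxygen. As drawn, from left to right, this step is a loss of dinitrogen from a 2,5-disubstituted tetrazole to a nitrile imine.

The tetrazole is a five-membered ring of one carbon and four nitrogens, read around as C3, N8, N7, N9, N1 and back to C3. C3 has the ring neighbours N8 and N1, and the phenyl group is its third substituent. N9 stands between N7 and N1 and carries the furan ring. N1, N7 and N8 carry no substituent. N7 and N8 are the adjacent pair linking C3 to N9 along one path around the ring, and N1 alone links C3 to N9 along the other. The phenyl ring is an unsubstituted six-membered ring. The furan ring is a five-membered ring with one oxygen, and its one substituent is the tetrazole. The reactant is neutral, and no atom in it is drawn with a formal charge.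

The left side holds one molecule, the right side two. Two ring bonds break: C3-N8 and N9-N7. These two breaks detach N7 and N8 from the ring as one unit, and C3, N1 and N9 stay connected as an open chain. No bond forms between atoms that start apart, as C3-N1 and N7-N8 are already ring bonds in the reactant. Neither the phenyl ring nor the furan ring holds a bond that changes.

What is new on the right is a pair of triple bonds. N7-N8 is the triple bond of dinitrogen, `N#N`. C3-N1 is the triple bond of the open-chain `[C:3](#[N+:1][N-:9]c1ccoc1)c1ccccc1`, where C3 bears the phenyl group, N1 bears a positive formal charge, and N9 bears the furan ring and a negative formal charge.

In this class one molecule passes through the saddle point; level, geometries and harmonic frequencies: B3LYP-D3(BJ)/def2-SVP; an ideal gas, 298.15 K, 1 atm; barriers count from the reactant at its lowest located minimum. From electronic to Gibbs free energy a barrier adds three changes: zero-point energy, thermal enthalpy, and entropy times minus the temperature. This reaction's barrier: 39.1 kcal/mol in electronic energy, 34.3 kcal/mol in free energy; the correction is -4.8 kcal/mol. By itself the entropy term is -1.8 kcal/mol: on one molecule's way to the saddle point, translation and nearly all rotation stay as they were. 197 reactions of the class are counted: their median correction is -4.7 kcal/mol, and four of five run from -5.0 kcal/mol to -4.1 kcal/mol; here it lies inside that range. For a further reaction of the class: its electronic barrier less 4.7 kcal/mol, margin 0.6 kcal/mol: enough in at least four of five counted reactions. Here: 34.4 kcal/mol with the median correction, 34.3 kcal/mol by the calculation: 0.1 kcal/mol apart, inside the margin.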